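You begin with the ring of six atoms that the reacting atoms form at the saddle point, and you read it from the drawn reaction: `CN(C)[C:7](=[CH2:8])[CH:9](N)[CH2:1][NH2:3]>>CN(C)/[C:7]([CH3:8])=[CH:9]/N.[NH:3]=[CH2:1]`. A class here gathers steps in which the same bonds change; in this step a carbon-hydrogen bond forms, a carbon-carbon bond breaks, a hydrogen-nitrogen bond breaks, a carbon-carbon single bond becomes a double bond, a carbon-nitrogen single bond becomes a double bond and a carbon-carbon double bond becomes a single bond; its fellow members are steps that start from one molecule, from two public data sets, recomputed here. For the class it counts which bonds change and which of them share an atom, nothing else in the molecule; no member has more than 10 non-hydrogen atoms. What do you have at the start? One molecule, a chain of four carbons with three nitrogens on it. C8 is a methylene end, joined by a double bond to C7. C7 bears a dimethylamino group. C9 bears an amino group and one hydrogen. C1 is a methylene carbon, and it bears another amino group, whose nitrogen is N3. Which atoms make up the ring? Round it run C8, H3, N3, C1, C9 and C7. Which hydrogen changes its partner? H3, one of the two on N3: the N3-H3 bond breaks and the C8-H3 bond forms. The C9-C1 bond breaks, which parts the chain into two fragments. C1-N3 rises to a double bond, C9-C7 rises to a double bond, and C7-C8 drops to a single bond. What do you get? Two molecules: methanimine, in which N3 now bears one hydrogen, and an alkene in which C8 is now a methyl group on C7. In this class one molecule passes through the saddle point; level, geometries and harmonic frequencies: B3LYP-D3(BJ)/def2-SVP, gas phase; both barriers count from the minimum at the reactant end of the path. To the electronic barrier is added the change in zero-point energy, the energy that a molecule's vibrations keep even at absolute zero. This step's barrier goes from 42.4 kcal/mol in electronic energy to 37.9 kcal/mol with zero-point energy: by -4.5 kcal/mol. Among 44 steps of this class the correction runs from -5.4 kcal/mol to -3.5 kcal/mol in four cases of five, with -4.6 kcal/mol as its median; the step told here lies inside that range. On a further step of the class take 4.6 kcal/mol off the electronic barrier and keep a margin of 1.1 kcal/mol: that held in at least four of five counted steps. Here: 42.4 kcal/mol less 4.6 kcal/mol leaves 37.8 kcal/mol, against 37.9 kcal/mol computed: 0.1 kcal/mol apart, inside the margin. With the geometries unchanged, a better level, ωB97M-V/def2-TZVP, gives this step an electronic barrier of 49.4 kcal/mol.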